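Let us begin with what you can read off the drawing: `CC(C)[C:5]#[N+:1][O-:3].C[C:4]#[CH:6]>>CC(C)[c:5]1[n:1][o:3][cH:6][c:4]1C`. Take the left side one molecule at a time. In the first molecule, C5 carries an isopropyl group and shares a triple bond with N1, and N1 carries O3. The formal charges are a plus on N1 and a minus on O3. So you have a chain of C5, N1 and O3, with C5 and O3 at its two ends. In the second molecule, C4 carries a methyl group, C6 carries a hydrogen, and C4 and C6 share a triple bond.

Now the right side. You walk round the ring in this sequence: C5, N1, O3, C6, C4, and back to C5. The ring has five atoms. The isopropyl group stays on C5, the methyl group stays on C4, and the hydrogen stays on C6. The formal charges are gone. Which bonds are new? Two bonds form, C5-C4 and O3-C6. C5-N1 and C4-C6, both triple on the left, stand as ring bonds on the right.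

The step drawn here, read from left to right, is a 1,3-dipolar cycloaddition of a nitrile oxide to an alkyne.

You need two conventions now. Here is the setting, unless another is named: electronic energy, B3LYP-D3(BJ)/def2-SVP, the gas phase, with a barrier measured from the complex of the two partners. In addition, bond orders are Wiberg bond orders in the IAO basis and charges are IAO charges.

Now follow the path from the left side of the drawing. Where does the transition state lie? The transition state is reached at 25% of the stretch of the path in which the bonds change. And how high does it stand? The calculation gives a barrier that comes to 18.1 kcal/mol above the complex of the two partners, in electronic energy at B3LYP-D3(BJ)/def2-SVP in the gas phase. Beside it stands a barrier that comes to 21.1 kcal/mol above the complex of the two partners, in electronic energy at ωB97M-V/def2-TZVP//B3LYP-D3(BJ)/def2-SVP in the gas phase. How far have the two forming bonds come at that point? Early or late is judged here by the bond orders: on average the two forming bonds have come 20% of their way at the transition state (early under 40%, late over 60%), which makes it early; the place on the way, in per cent of the stretch, is a second measure. The path has a single stage.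

What do you find for C5-C4 and O3-C6 past the transition state? The point at 52% of the stretch of the path in which the bonds change has an electronic energy at B3LYP-D3(BJ)/def2-SVP in the gas phase of 4.5 kcal/mol above the complex of the two partners, with 1.91 Å for C5-C4 (bond order 0.68), 2.04 Å for O3-C6 (0.55). Stay with the same atoms, C5 and C4, O3 and C6: the point at 99% of that stretch has an energy of -65.4 kcal/mol, with 1.49 Å for C5-C4 (bond order 1.16), 1.45 Å for O3-C6 (1.07). Note that the point at 99% of that stretch is not the path's end: its energy stands 8.1 kcal/mol above the minimum at the product end of the path. The step as a whole has a reaction energy of -73.5 kcal/mol between the minima at the two ends of the path, in electronic energy at B3LYP-D3(BJ)/def2-SVP in the gas phase.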